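`C[Si](C)(C)C[C@H:9]([C:2]#[CH:1])[O:6][S:4]C`

C9 carries a hydrogen, a trimethylsilylmethyl group, the oxygen O6 and the alkyne carbon C2. At the other end of the alkyne sits C1, a terminal carbon with its hydrogen. O6 is bonded on to S4, and S4 bears a methyl group. The reaction as drawn is `C[Si](C)(C)C[C@H:9]([C:2]#[CH:1])[O:6][S:4]C>>C[Si](C)(C)C[CH:9]=[C:2]=[CH:1][S@:4](C)=[O:6]`. The step drawn here, read from left to right, is a [2,3]-sigmatropic rearrangement of a propargylic sulfenate to an allenyl sulfoxide.

Which bonds change? C1-S4 forms and C9-O6 breaks. C2-C9 rises to a double bond, O6-S4 rises to a double bond and C1-C2 drops to a double bond. The reacting atoms C1, C2, C9, O6 and S4 form a ring of five atoms at the transition state.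

What should such a step cost? The forecaster reasoned that soft, polarizable sulfur and oxygen would readily take up partial bonding in that ring. It expected a facile step for that reason. The forecaster thought that silicon beta to C9 would lower the barrier a little. A C9 with some positive character should draw on the adjacent carbon-silicon bond. A secondary carbon should also give up its oxygen more easily than a primary one.

Where should the step end? The forecaster argued that the sulfur-oxygen bond would gain double-bond character, so the sulfoxide should lie well below the sulfenate. It reasoned that trading the alkyne for an allene would cost some energy. The balance should still be clearly exothermic.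

How high is the climb, then? Unless the sentence names something else, read every energy as electronic energy at ωB97M-V/def2-TZVP on geometries from B3LYP-D3(BJ)/def2-SVP in the gas phase and every barrier as measured from the reactant at its lowest located minimum. The calculation finds a barrier of 23.3 kcal/mol in electronic energy above the reactant at its lowest located minimum at ωB97M-V/def2-TZVP//B3LYP-D3(BJ)/def2-SVP in the gas phase. The blind forecast of 21.0 kcal/mol for the barrier in electronic energy above the reactant at its lowest located minimum at ωB97M-V/def2-TZVP//B3LYP-D3(BJ)/def2-SVP in the gas phase lies 2.3 kcal/mol under the calculated value.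

From where is that climb counted? The path has a minimum of its own on the reactant side, and that minimum is a starting point of its own. From there the count comes to a barrier of 23.3 kcal/mol in electronic energy above the minimum at the reactant end of the path at ωB97M-V/def2-TZVP//B3LYP-D3(BJ)/def2-SVP in the gas phase.

What do other levels make of the same structures? Keeping the structures of the saddle point and of the minima on both sides as B3LYP-D3(BJ)/def2-SVP gave them, the barrier in electronic energy above the reactant at its lowest located minimum in the gas phase is 19.9 kcal/mol at B3LYP-D3(BJ)/def2-SVP, 27.7 kcal/mol at M06-2X/6-31G(d), 17.2 kcal/mol at PBE0-D3(BJ)/def2-TZVP, 26.9 kcal/mol at ωB97X-D/def2-SVP and 23.3 kcal/mol at ωB97M-V/def2-TZVP. Each of these can be set against the level that supplied the geometries. From B3LYP-D3(BJ)/def2-SVP to M06-2X/6-31G(d)//B3LYP-D3(BJ)/def2-SVP the barrier, counted from the reactant at its lowest located minimum, rises by 7.8 kcal/mol; both barriers are in electronic energy in the gas phase. In the same way, from B3LYP-D3(BJ)/def2-SVP to ωB97X-D/def2-SVP//B3LYP-D3(BJ)/def2-SVP the barrier, counted from the reactant at its lowest located minimum, rises by 7.0 kcal/mol; both barriers are in electronic energy in the gas phase. The third comparison completes the set: from B3LYP-D3(BJ)/def2-SVP to PBE0-D3(BJ)/def2-TZVP//B3LYP-D3(BJ)/def2-SVP the barrier, counted from the reactant at its lowest located minimum, falls by 2.7 kcal/mol; both barriers are in electronic energy in the gas phase.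

Where does the step lead? The step carries a -4.4 kcal/mol reaction energy in electronic energy between the reactant and the product, each at its lowest located minimum at ωB97M-V/def2-TZVP//B3LYP-D3(BJ)/def2-SVP in the gas phase. The path has a -4.6 kcal/mol reaction energy in electronic energy between the minima at the two ends of the path at ωB97M-V/def2-TZVP//B3LYP-D3(BJ)/def2-SVP in the gas phase. A third count gives a 1.6 kcal/mol reaction energy in electronic energy between the minima at the two ends of the path at B3LYP-D3(BJ)/def2-SVP in the gas phase. The blind forecast of -15.0 kcal/mol for the reaction energy in electronic energy between the reactant and the product, each at its lowest located minimum at ωB97M-V/def2-TZVP//B3LYP-D3(BJ)/def2-SVP in the gas phase lies 10.6 kcal/mol under the calculated value.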